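I start with what is drawn. The step reads `C/[CH:9]=[CH:8]/[CH:2]=[CH:1]/Cl.COCC[CH:7]=[O:3]>>COCC[C@H:7]1[C@@H:1](Cl)[CH:2]=[CH:8][C@@H:9](C)[O:3]1`. Chlorine sits on C1. A methyl group sits on C9. C1 and C9 are the two ends of the diene. C7 is the aldehyde carbon, double-bonded to O3, and it carries the methoxyethyl chain.

As drawn, from left to right, this step is a hetero-Diels-Alder reaction of a diene with a heterodienophile.

I commit to the bonds. Two bonds form: C1-C7 and C9-O3. A six-membered ring closes, with O3 in it. C2-C8 rises to a double bond. C1-C2 and C8-C9 each drop to a single bond. C7-O3 drops to a single bond.

How high is the climb, and where does the step end? The forecaster reasoned that no acid or metal would polarize the carbonyl. It expected the chlorine to make the diene a poorer donor. Both points should push the barrier up. The forecaster thought the carbon-oxygen pi bond fairly strong. It expected the step to release heat, but less of it than an all-carbon counterpart would.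

Now I need a number. What follows is electronic energy at ωB97M-V/def2-TZVP on geometries from B3LYP-D3(BJ)/def2-SVP in the gas phase, with each barrier counted from the separated molecules, wherever nothing else is named. The transition state computed for this step is the endo one. The calculation puts the climb at a barrier of 23.8 kcal/mol above the separated molecules, in electronic energy at ωB97M-V/def2-TZVP//B3LYP-D3(BJ)/def2-SVP in the gas phase. The blind forecast of 31.0 kcal/mol for the barrier in electronic energy above the separated molecules at ωB97M-V/def2-TZVP//B3LYP-D3(BJ)/def2-SVP in the gas phase proved 7.2 kcal/mol too high.

I keep that saddle point and change the kind of energy. Zero-point energy comes first, and I write down a barrier of 26.1 kcal/mol above the separated molecules, in electronic energy with zero-point energy at ωB97M-V/def2-TZVP//B3LYP-D3(BJ)/def2-SVP in the gas phase. The enthalpy of activation is the heat content of the saddle point minus that of the reactants, with thermal motion and pressure-volume work included. For that kind I note a barrier of 25.1 kcal/mol above the separated molecules, in enthalpy at ωB97M-V/def2-TZVP//B3LYP-D3(BJ)/def2-SVP in the gas phase. Free energy comes next, with a barrier of 39.8 kcal/mol above the separated molecules, in free energy (harmonic, 1 atm) at ωB97M-V/def2-TZVP//B3LYP-D3(BJ)/def2-SVP in the gas phase. Treating the low modes differently gives a barrier of 40.5 kcal/mol above the separated molecules, in free energy (low modes after Grimme, 1 atm) at ωB97M-V/def2-TZVP//B3LYP-D3(BJ)/def2-SVP in the gas phase. Then I change the standard state and get a barrier of 37.9 kcal/mol above the separated molecules, in free energy (harmonic, 1 M) at ωB97M-V/def2-TZVP//B3LYP-D3(BJ)/def2-SVP in the gas phase. The last of this series is a barrier of 38.6 kcal/mol above the separated molecules, in free energy (low modes after Grimme, 1 M) at ωB97M-V/def2-TZVP//B3LYP-D3(BJ)/def2-SVP in the gas phase.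

Now I keep the structures and change the method. Level after level on the same structures (the saddle point and the minima on both sides, from B3LYP-D3(BJ)/def2-SVP), the barrier in electronic energy above the separated molecules in the gas phase reads 18.4 kcal/mol at B3LYP-D3(BJ)/def2-SVP, 24.3 kcal/mol at M06-2X/def2-TZVP, 20.4 kcal/mol at PBE0-D3(BJ)/def2-TZVP and 23.8 kcal/mol at ωB97M-V/def2-TZVP. Set against B3LYP-D3(BJ)/def2-SVP, M06-2X/def2-TZVP//B3LYP-D3(BJ)/def2-SVP raises the barrier, counted from the separated molecules, by 5.9 kcal/mol; both barriers are in electronic energy in the gas phase. Set against B3LYP-D3(BJ)/def2-SVP, PBE0-D3(BJ)/def2-TZVP//B3LYP-D3(BJ)/def2-SVP raises the barrier, counted from the separated molecules, by 2.0 kcal/mol; both barriers are in electronic energy in the gas phase.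

One last check remains. At B3LYP-D3(BJ)/def2-SVP, in electronic energy, a conductor-like polarizable continuum model of acetonitrile in place of the gas phase raises the barrier, counted from the separated molecules, by 1.2 kcal/mol. At B3LYP-D3(BJ)/def2-SVP, in electronic energy, the SMD (solvation model based on density) continuum model of acetonitrile in place of the gas phase raises the barrier, counted from the separated molecules, by 1.4 kcal/mol. At B3LYP-D3(BJ)/def2-SVP, in electronic energy, a conductor-like polarizable continuum model of toluene in place of the gas phase moves the barrier, counted from the separated molecules, by 0.7 kcal/mol: the two values count as about the same. At B3LYP-D3(BJ)/def2-SVP, in electronic energy, the SMD (solvation model based on density) continuum model of toluene in place of the gas phase raises the barrier, counted from the separated molecules, by 1.4 kcal/mol.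

That leaves the end of the step. The path closes with a reaction energy of -22.5 kcal/mol between the minima at the two ends of the path, in electronic energy at ωB97M-V/def2-TZVP//B3LYP-D3(BJ)/def2-SVP in the gas phase. I also note a reaction energy of -19.5 kcal/mol between the minima at the two ends of the path, in electronic energy at B3LYP-D3(BJ)/def2-SVP in the gas phase. The two sides give a reaction energy of -29.7 kcal/mol between the separate, relaxed molecules of the two sides, in electronic energy at ωB97M-V/def2-TZVP//B3LYP-D3(BJ)/def2-SVP in the gas phase. The blind forecast of -17.0 kcal/mol for the reaction energy in electronic energy between the separate, relaxed molecules of the two sides at ωB97M-V/def2-TZVP//B3LYP-D3(BJ)/def2-SVP in the gas phase proved 12.7 kcal/mol too high.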